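`C=C[C:6]#[N+:9][O-:8].c1coc([C:5]#[N:1])n1>>C=C[c:6]1[n:9][o:8][c:5](-c2ncco2)[n:1]1`

`Cl[C:6]#[N+:9][O-:8].c1coc([C:5]#[N:1])n1>>Cl[c:6]1[n:9][o:8][c:5](-c2ncco2)[n:1]1`

One class holds both reactions shown: taken from left to right as drawn, either one is a 1,3-dipolar cycloaddition of a nitrile oxide to a cyano group.

Common to the vinyl member and the chloro member: the second molecule on the left, an oxazole whose ring carbon between oxygen and nitrogen carries a cyano group, C5 triple-bonded to N1, and the nitrile oxide chain C6, N9, O8 of the first molecule, with a positive formal charge on N9 and a negative one on O8. Each left-hand side is these two separate molecules; each right-hand side is one molecule. Two bonds form, alike in both members: C6-N1 and O8-C5. They close a new five-membered ring, running C6, N9, O8, C5, N1 and back to C6. C6-N9 and N1-C5, triple bonds on the left, are ring bonds on the right, and the formal charges on N9 and O8 are gone. The oxazole ring is attached to C5 of the new ring. One group separates the two members: a vinyl group in the vinyl member, a chlorine atom in the chloro member. On both sides of each reaction it is bonded directly to C6, one of the atoms whose bonds change.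

The reaction energies compared come from the single level B3LYP-D3(BJ)/def2-SVP, for the gas phase; lower means further towards the negative; at 1.0 kcal/mol or less apart, two reaction energies are too close to call; both reaction energies are defined alike: the difference between the separate, relaxed molecules of the two sides, with the left-hand side subtracted; the same structures, optimised at B3LYP-D3(BJ)/def2-SVP, are used for both kinds of energy, and the harmonic frequencies come from that level; each free energy is that of ideal gases at 1 atm and 298.15 K; two molecules end as one in both reactions: translation and rotation are given up for vibration, a loss of entropy that the free energy counts and the electronic energy does not.

In electronic energy, -57.2 kcal/mol is computed as the reaction energy of the vinyl member, -65.0 kcal/mol as that of the chloro member: a difference of 7.8 kcal/mol, and the chloro member lies lower.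

In free energy the reaction energy of the vinyl member is -39.5 kcal/mol and that of the chloro member -46.7 kcal/mol, so that the chloro member lies 7.2 kcal/mol lower.

The chloro member's reaction energy less the vinyl member's equals the energy of an exchange on paper, in which the chloro member's reaction runs forwards and the vinyl member's backwards.

On going from electronic energy to free energy the reaction energy of the vinyl member shifts by +17.7 kcal/mol, the one of the chloro member by +18.3 kcal/mol; the difference was -7.8 kcal/mol and becomes -7.2 kcal/mol: a change of 0.6 kcal/mol.

Within the class (60 counted pairs from 45 reactions), this change of the kind of energy shifts a reaction energy by 17.7 kcal/mol and the difference within a pair by 0.5 kcal/mol, median sizes; in eight pairs out of ten the difference changes by at most 1.3 kcal/mol; ranking is possible in electronic energy for 39 pairs: in free energy the ranking comes out the same in 31, opposite in none, too close to call in 8; that count includes this pair.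

If a further pair from the class is to be judged, the difference in free energy can be put equal to the one in electronic energy, a rule that is off by 1.3 kcal/mol or less eight times out of ten; the lower member stays the lower in 31 of 39 pairs that can be ranked; one reaction energy alone shifts by 17.7 kcal/mol in the median, at least double the 0.5 kcal/mol of a difference; the 1.3 kcal/mol reflects how the differences scatter, not how accurate the harmonic treatment is.

In this pair the difference changes by 0.6 kcal/mol, within the rule's 1.3 kcal/mol; the ranking is the same both times: the chloro member lies lower in electronic energy and in free energy.

How often such an estimate holds was counted on some computed cases of the class; for further cases it may hold less often.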